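Question: how does the ring closure between `CC(=O)C#[N+][O-]` and `C=CCCC` run along its path, where does the transition state lie, and how high is the barrier?

At the reactant end the two molecules are still separate. In `CC(=O)[C:5]#[N+:7][O-:9]` the carbon C5 carries the acetyl group and is drawn with a triple bond to N7, which bears the formal positive charge; O9 sits on N7 and bears the formal negative charge. In `CCC[CH:4]=[CH2:2]` the carbon C4 carries the propyl chain and is drawn with a double bond to the methylene end C2. The product is `CCC[C@@H:4]1[C:5](C(C)=O)=[N:7][O:9][CH2:2]1`, a ring of five atoms as drawn, made of C4, C5, N7, O9 and C2. Two bonds form. C5-C4 is a new bond between the two carbons, and O9-C2 is a new bond between the oxygen and the methylene end. In the drawn structures C5-N7 drops to a double bond and C4-C2 drops to a single bond. The propyl chain and the acetyl group end up on neighbouring ring atoms, C4 and C5.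

Three things are open. In how many stages do the bonds change? Where on the path does the transition state lie? How high is the barrier?

Two conventions come in here. For everything that concerns bonding, the bond orders are of Wiberg's kind, in the IAO basis and the charges are IAO charges. For everything that concerns height, energies are given in electronic energy at B3LYP-D3(BJ)/def2-SVP in the gas phase, unless something else is named, and a barrier is counted from the complex of the two partners.

On the shape of the path the answer of the calculation is that along the path the bonds change in one stage. The reacting atoms form a ring of five atoms at the transition state.

Now the walk along the path, with the eye on the two gaps that have to close, from C5 to C4 and from O9 to C2. On the climb there is a point to stop at: 26% into the stretch of the path in which the bonds change, the electronic energy at B3LYP-D3(BJ)/def2-SVP in the gas phase stands at 12.4 kcal/mol above the complex of the two partners; C5-C4 is 2.25 Å long (bond order 0.23), O9-C2 is 2.53 Å long (0.15).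

The next thing to locate is the top. According to the computed path, the transition state lies at 29% of the stretch of the path in which the bonds change, and judged by how far the bond changes have come, the transition state is early.

For each new bond there is also a midpoint of its own change to look up. For the carbon-carbon bond, C5-C4 reaches half of its change at 44% of the stretch of the path in which the bonds change. For the carbon-oxygen bond, O9-C2 reaches half of its change at 57% of that stretch.

Beyond the top, the same two distances and their bond orders are again what to look at, now on the product side: 76% into the stretch of the path in which the bonds change, the electronic energy at B3LYP-D3(BJ)/def2-SVP in the gas phase stands at 11.9 kcal/mol below the complex of the two partners; C5-C4 is 1.64 Å long (bond order 0.88), O9-C2 is 1.99 Å long (0.65).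

What remains is the height of the top itself. The path's own level yields a 12.5 kcal/mol barrier in electronic energy above the complex of the two partners at B3LYP-D3(BJ)/def2-SVP in the gas phase. On the same geometries, the second level yields a 15.4 kcal/mol barrier in electronic energy above the complex of the two partners at ωB97M-V/def2-TZVP//B3LYP-D3(BJ)/def2-SVP in the gas phase.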